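Note to self: start with the groups, reading them off the drawn reaction `C[Si](C)(C)[C:5]1=[CH:3][CH:4]=[CH:7][C@@H:8]1[SiH3:6]>>C[Si](C)(C)[C:5]1=[CH:8][C@@H:7]([SiH3:6])[CH:4]=[CH:3]1`. In the reactant C8 is the one saturated ring carbon, and it carries the silyl group, whose silicon is Si6, plus one hydrogen. One ring neighbour of C8 is C5, which carries the trimethylsilyl group and is doubly bonded to C3. The other ring neighbour is C7, which carries one hydrogen and is doubly bonded to C4. C3 and C4 each bear one hydrogen and are joined to each other by a single bond. Walking round, the ring runs C5, C3, C4, C7, C8 and back to C5, so it has five members, all carbon. That makes the reactant a cyclopentadiene with its two silicon groups on adjacent ring carbons.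

Now the right-hand side. Si6 sits on C7, and C7 is the saturated ring carbon, still with its one hydrogen. C8 bears only its hydrogen and is doubly bonded to C5. C4 is doubly bonded to C3. The trimethylsilyl group has stayed on C5. The ring is again a five-membered cyclopentadiene, and C8 now stands between the two silicon-bearing carbons.

So what has to happen is readable from the drawings. Si6-C8 breaks and Si6-C7 forms, which carries the silyl group across one ring bond. No hydrogen changes its carbon. The two ring double bonds change places around the ring to make room: C8 has to take up a double bond as it gives up silicon, and C7 has to give one up as it takes silicon on. The ring bond joining the two carbons that trade the silyl group is single on both sides of the arrow.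

How high is the pass for that shift?

Energies are electronic, at B3LYP-D3(BJ)/def2-SVP; the barrier is counted from the minimum at the reactant end of the path; each number in a solvent rests on single points at the gas-phase geometries and is set against the gas phase; 0.5 kcal/mol or less counts as about the same. In the calculation the silyl shift has a barrier of 14.5 kcal/mol in the gas phase. Acetonitrile lowers the barrier by 0.4 kcal/mol in the conductor-like model and lowers it by 0.5 kcal/mol in SMD: both count as about the same as in the gas phase. Toluene lowers the barrier by 0.2 kcal/mol in the conductor-like model and lowers it by 0.2 kcal/mol in SMD: both count as about the same as in the gas phase. Acetonitrile and toluene leave the barrier about where the other does, 0.2 kcal/mol apart, both in the conductor-like model. The charges are IAO charges. The labelled atoms are Si6, the silicon of the silyl group, and the five ring carbons C3, C4, C5, C7 and C8, and at them Si6-C7 forms, Si6-C8 breaks, C8-C5 rises to a double bond, C4-C3 rises to a double bond, C7-C4 drops to a single bond and C3-C5 drops to a single bond. At the transition state the labelled atoms bear about as much charge, signs aside, as at the reactant end of the path. In every 100 steps computed alike whose labelled atoms bear about as much charge, signs aside, at the transition state, acetonitrile in the conductor-like model lowers the barrier in 51, raises it in 16 and leaves it about the same in 33: this step belongs to the 33 with about the same barrier; in SMD acetonitrile leaves this step's barrier about the same.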